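`C[C:7](=[O:2])/[CH:4]=[CH:6]\[O:5][C:1](=O)c1ccccn1>>C/[C:7]([O:2][C:1](=O)c1ccccn1)=[CH:4]/[CH:6]=[O:5]`

`C[C:7](=[O:2])/[CH:4]=[CH:6]\[O:5][CH:1]=O>>C/[C:7]([O:2][CH:1]=O)=[CH:4]/[CH:6]=[O:5]`

As drawn, from left to right, either reaction is a 1,5-shift of an acyl group between the two oxygens of an enol ester of a 1,3-dicarbonyl compound.

The one change sits on C1: the 2-pyridyl member has a pyridine ring there, bonded through the ring carbon next to the nitrogen, and the hydrogen member has a plain hydrogen. The 2-pyridyl member starts from a picolinate ester, the hydrogen member from a formate ester. Everything else in the two starting materials is the same. O5 is the ester oxygen and sits on C6, C6 is double-bonded to C4, and C4 carries C7, the carbonyl carbon of a methyl ketone with O2 as its oxygen. In both members O2-C1 forms and O5-C1 breaks. C1 keeps its own carbonyl oxygen. The changed group stands directly on C1, the atom that gains one bond and loses another. Along the chain, C7-C4 rises to a double bond and C4-C6 drops to a single bond. O2-C7 drops to a single bond and C6-O5 rises to a double bond. Each product is again an enol ester: O2 links C1 to C7, C7 carries the methyl group and is double-bonded to C4, and C6 is an aldehyde carbon with O5 as its oxygen.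

The geometries come from B3LYP-D3(BJ)/def2-SVP for both levels; for either member a barrier is the height above the reactant at its lowest located minimum; gaps of 1.0 kcal/mol or less are left uncalled; the barriers are told in electronic energy, in the gas phase.

The barriers at B3LYP/def2-SVP are 18.9 kcal/mol for the 2-pyridyl member and 15.1 kcal/mol for the hydrogen member: the two lie 3.8 kcal/mol apart, and the hydrogen member has the lower barrier.

At B3LYP-D3(BJ)/def2-SVP, the 2-pyridyl member has a barrier of 18.1 kcal/mol and the hydrogen member one of 14.5 kcal/mol; the hydrogen member's is the lower by 3.6 kcal/mol.

The barriers move by -0.8 kcal/mol for the 2-pyridyl member and by -0.6 kcal/mol for the hydrogen member between B3LYP/def2-SVP and B3LYP-D3(BJ)/def2-SVP: the gap (the hydrogen member's barrier less the 2-pyridyl member's) goes from -3.8 kcal/mol to -3.6 kcal/mol and so moves by 0.2 kcal/mol.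

Taking the counted pairs of the class together, 311 pairs of 235 reactions, a single barrier moves by a median of 0.6 kcal/mol, the gap of a pair by a median of 0.2 kcal/mol, signs left aside; eight of ten gaps keep within 1.0 kcal/mol; of the 179 pairs whose gap is called at B3LYP/def2-SVP, the order is kept at B3LYP-D3(BJ)/def2-SVP by 159, turned round by none and too close to call for 20; the count holds this pair too.

Should a further pair of this class come up, the estimate of the gap at B3LYP-D3(BJ)/def2-SVP is the gap at B3LYP/def2-SVP, to within 1.0 kcal/mol in eight cases of ten; a barrier by itself moves by 0.6 kcal/mol in the median, at least twice as far as a gap (0.2 kcal/mol); none of these numbers says how accurate either level is.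

With 0.2 kcal/mol, the move of this pair's gap lies within the 1.0 kcal/mol that eight of ten keep; the hydrogen member has the lower barrier at B3LYP/def2-SVP and at B3LYP-D3(BJ)/def2-SVP alike: the order holds.

How often such an estimate holds was counted on some computed cases of the class; for further cases it may hold less often.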